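The bonds to be made and broken in `CCC[C:1]1([S@@:2](C)=[O:6])CC[CH2:7]1>>CCC[C:1]1=[CH:7]CC1.C[S:2][OH:6]` are H7-O6, which forms, and H7-C7 and C1-S2, which break. As drawn, from left to right, this step is a sulfoxide syn elimination. The reactant `CCC[C:1]1([S@@:2](C)=[O:6])CC[CH2:7]1` is a cyclobutane with two substituents on the same ring carbon, C1: a propyl chain and the sulfoxide sulfur S2. S2 is a stereocentre; besides its bond to C1, it carries a methyl group and the oxygen O6, drawn doubly bonded to it. The neighbouring ring atom C7 is a methylene carbon, and H7 is one of its two hydrogens. The reacting atoms are linked in an unbroken chain in the reactant: O6 on S2, S2 on C1, C1 on C7, and H7 on C7. C7-C1 rises to a double bond in the cyclobutene `CCC[C:1]1=[CH:7]CC1`, where C1 bears the propyl chain as its only substituent and C7 a single hydrogen. The sulfur fragment is the sulfenic acid `C[S:2][OH:6]`, in which S2 bears the methyl group and a singly bonded O6, and O6 bears the former H7. On geometries from B3LYP-D3(BJ)/def2-SVP throughout: electronic energies in the gas phase, with barriers from the reactant at its lowest located minimum. 26.8 kcal/mol at B3LYP-D3(BJ)/def2-SVP, 39.7 kcal/mol at ωB97M-V/def2-TZVP: this step's barrier moves by +12.9 kcal/mol between the two. The median move among 121 steps of its class computed alike is +12.1 kcal/mol; between +10.0 kcal/mol and +14.5 kcal/mol fall eight of ten moves: this step lies inside that span. Take the barrier at B3LYP-D3(BJ)/def2-SVP of a next step computed alike and add the median of its class; the barrier at ωB97M-V/def2-TZVP should lie within 2.4 kcal/mol of that: eight of ten or more of the counted steps lay inside. With nothing added this step's barriers at B3LYP-D3(BJ)/def2-SVP and at ωB97M-V/def2-TZVP lie 12.9 kcal/mol apart; adding the median gives 38.9 kcal/mol and leaves 0.8 kcal/mol: within the allowance. This step is not among the 121 steps counted.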